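`C[Si](C)(C)O[C:3]1=[CH:1][C@@H:6](C)[S:9](=O)(=O)[CH2:5]1>>C[Si](C)(C)O[C:3](/[CH:1]=[CH:6]/C)=[CH2:5].O=[S:9]=O`

`CC(C)[C:3]1=[CH:1][C@H:6](C)[S:9](=O)(=O)[CH2:5]1>>CC(C)[C:3](/[CH:1]=[CH:6]/C)=[CH2:5].O=[S:9]=O`

Taken from left to right as drawn, each of the two reactions is a cheletropic loss of sulfur dioxide from a 3-sulfolene to a diene.

What stays the same in both reactions is the skeleton on the left-hand side: a five-membered ring of C1, C3, C5, C6 and S9, with two oxygens on S9, a methyl group on C6 and a double bond between C3 and C1. The right-hand side of each holds two separate molecules: an open-chain diene and sulfur dioxide, which is S9 with its two oxygens. The four-carbon chain of the diene is C5, C3, C1, C6, with the methyl group on C6 and C5 as the methylene end. Gone on the right are C6-S9 and C5-S9, so the ring is open. C6-C1 rises to a double bond, C3-C5 rises to a double bond, and C1-C3 drops to a single bond. One group separates the two reactions, and it sits on C3 on both sides. The trimethylsiloxy member has a trimethylsiloxy group there, joined to C3 through its oxygen; the isopropyl member has an isopropyl group, joined to C3 through its central carbon. C3 is thus an atom whose own bonds change, and it stands next to C5, which loses S9.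

Lower means further towards the negative; at 1.0 kcal/mol or less apart, two reaction energies are too close to call; the level B3LYP-D3(BJ)/def2-SVP and the gas phase are common to the four reaction energies; neither kind of energy has structures of its own: structures and harmonic frequencies are those of B3LYP-D3(BJ)/def2-SVP; for both members the reaction energy is taken between the separate, relaxed molecules of the two sides, right-hand side less left-hand side; the zero-point-corrected energy of a molecule is its electronic energy together with what its harmonic vibrations hold at absolute zero. For the reaction energy in electronic energy the calculation returns 8.6 kcal/mol for the trimethylsiloxy member and 10.7 kcal/mol for the isopropyl member: the trimethylsiloxy member is lower in reaction energy by 2.1 kcal/mol. In the zero-point-corrected energy, 4.6 kcal/mol is computed as the reaction energy of the trimethylsiloxy member, 7.2 kcal/mol as that of the isopropyl member; the trimethylsiloxy member's reaction energy is the lower of the two, by 2.6 kcal/mol. Subtracting the trimethylsiloxy member's reaction energy from the isopropyl member's gives the energy of a formal exchange: the isopropyl member's reaction forwards, the trimethylsiloxy member's backwards. The shifts from electronic energy to the zero-point-corrected energy are -4.0 kcal/mol (the trimethylsiloxy member) and -3.5 kcal/mol (the isopropyl member); the difference reads +2.1 kcal/mol in electronic energy and +2.6 kcal/mol in the zero-point-corrected energy and so changes by 0.5 kcal/mol. In this class, where 406 pairs of 286 reactions are counted, the median sizes are 3.5 kcal/mol for the shift of a reaction energy and 0.2 kcal/mol for the change of a difference; in eight pairs out of ten the change stays at 0.3 kcal/mol or less; of 299 pairs with a lower member in electronic energy, that member is still the lower in the zero-point-corrected energy in 292, the other one in none, and the call is too close in 7; the pairs counted for the class include this pair. In the case of one more pair from this class, no correction is applied: the difference in electronic energy is taken over in the zero-point-corrected energy, and eight times out of ten that misses by 0.3 kcal/mol or less; the ranking is kept in 292 of 299 ranked pairs; single reaction energies are shifted at least twice as much, 3.5 kcal/mol against 0.2 kcal/mol in the median; the 0.3 kcal/mol reflects how the differences scatter, not how accurate the harmonic treatment is. This pair's own difference changes by 0.5 kcal/mol between the two settings, outside the rule's 0.3 kcal/mol; and the trimethylsiloxy member keeps the lower reaction energy from electronic energy to the zero-point-corrected energy.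

How often such an estimate holds was counted on some computed cases of the class; for further cases it may hold less often.

With the geometries unchanged, a better level, ωB97M-V/def2-TZVP, gives electronic reaction energies of +16.6 kcal/mol for the trimethylsiloxy member and +19.5 kcal/mol for the isopropyl member.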